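`C[C:6]1(C)[N:5]=[N:9][C:4](C)(C)[S:7]1`

C6-N5 and N9-C4 are the two bonds that have to break in `C[C:6]1(C)[N:5]=[N:9][C:4](C)(C)[S:7]1>>C[C:6](C)=[S+:7][C-:4](C)C.[N:5]#[N:9]`.

The step drawn here, read from left to right, is a loss of dinitrogen from a 2,5-dihydro-1,3,4-thiadiazole to a reactive thiocarbonyl ylide, which goes on to a thiirane in the Barton-Kellogg olefination.

What is the reactant? It is a five-membered ring of C6, N5, N9, C4 and S7. N5 and N9 are joined by a double bond, S7 links the two ring carbons, and C6 and C4 each carry two methyl groups.

What has to be made? No pair of atoms that stands apart in the reactant is joined in the products; the new bonding goes to pairs that are already bonded. N5-N9 rises to a triple bond, and this pair leaves as dinitrogen.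

What is left behind? An open chain of C6, S7 and C4 remains. C6-S7 rises to a double bond. S7 bears a formal positive charge and C4 a formal negative charge.

No structure was relaxed in a solvent model: each such model acts on the gas-phase geometries as they are; all barriers rest on electronic energies from B3LYP-D3(BJ)/def2-SVP; barriers are heights above the reactant at its lowest located minimum. This step's barrier is 32.5 kcal/mol in a conductor-like polarizable continuum model of acetonitrile and 33.1 kcal/mol in the SMD (solvation model based on density) continuum model of acetonitrile, and the shift is +0.6 kcal/mol. With 33 steps of this class counted, a median shift of +0.9 kcal/mol is found, and a span of +0.4 kcal/mol to +1.2 kcal/mol for eight of ten; this step is one of the counted; it lies within that span. As for a further step of this class, the estimate of the barrier in the SMD model of acetonitrile is the value in the conductor-like model of acetonitrile plus 0.9 kcal/mol; the margin on that is 0.5 kcal/mol, the farthest that the span runs from its median; the margin is as wide as the shift scatters in the class and says nothing of a model's accuracy; at 0.5 kcal/mol the margin is over half of the median's 0.9 kcal/mol: the rule says which way the barrier shifts rather than how far. On the present step 32.5 kcal/mol plus 0.9 kcal/mol comes out at 33.4 kcal/mol, while the SMD model of acetonitrile gives 33.1 kcal/mol, and that leaves 0.3 kcal/mol, inside the margin; the barrier in the conductor-like model of acetonitrile, left as it is, lies 0.6 kcal/mol from the value computed in the SMD model of acetonitrile.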